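The bonds to be broken in `CC(=O)[C@@:9]12[CH:11]=[CH:8][C@@H:3]([CH2:5][CH2:2]1)[C:1](C#N)=[C:10]2C#N>>CC(=O)[c:9]1[cH:11][cH:8][cH:3][c:1](C#N)[c:10]1C#N.[CH2:5]=[CH2:2]` are C9-C2 and C3-C5. The step drawn here, read from left to right, is a retro-Diels-Alder loss of an alkene from a bicyclooctadiene to an arene. The reactant has a frame of eight ring carbons, with C9 and C3 as its two bridgeheads and three bridges of two carbons each running between them. One bridge is the saturated pair C5 and C2, with C5 bonded to C3 and C2 bonded to C9. A second bridge is the double bond C11-C8, with C11 bonded to C9 and C8 bonded to C3. The third is the double bond C1-C10, with C10 bonded to C9 and C1 bonded to C3. C9 carries an acetyl group and is a quaternary carbon, bonded to C2, C10, C11 and the carbonyl carbon of that group. C3, the other bridgehead, carries a hydrogen atom. C1 and C10 each carry a cyano group, and C11 and C8 each carry a hydrogen atom, while C5 and C2 are methylene carbons. Each of the two bonds that break joins a bridgehead to one end of the saturated bridge. C9-C2 starts at the acetyl-bearing carbon, which stands next to the cyano-bearing C10. C3-C5 starts at the hydrogen-bearing carbon, which stands next to the cyano-bearing C1. With C9-C2 and C3-C5 broken, the pair C5 and C2 leaves as ethene, and C5-C2 rises to a double bond. The six carbons that remain, C9, C11, C8, C3, C1 and C10, already form a six-membered ring in the reactant, and that ring becomes the arene. C9-C11, C9-C10, C8-C3 and C3-C1, drawn single in the reactant, gain double-bond character in that ring. C11-C8 and C1-C10, drawn double in the reactant, end as bonds of the same ring. The arene carries the acetyl group on C9, cyano groups on C10 and C1, and hydrogen atoms on C11, C8 and C3, so its three substituents occupy the adjacent ring positions C9, C10 and C1. The acetyl group and the two cyano groups stay on their carbons in the same step. Energies are electronic, at B3LYP-D3(BJ)/def2-SVP in the gas phase, counted from the minimum at the reactant end of the path; how far a bond has come means the share made of its change in Wiberg bond order between the path's two ends. The step has a barrier of 27.7 kcal/mol and a reaction energy of -3.6 kcal/mol. At the saddle point C9-C2 measures 2.19 Å (bond order 0.41) and C3-C5 measures 2.04 Å (bond order 0.50). The 125 steps of its class, computed alike, have a median of 51% for how far the two breaking bonds have come at the saddle point, and eight of ten lie between 49% and 53%; here it is 52% on the mean: this step lies at the upper edge of that span, within a point of its end. Of these steps the half with a reaction energy of -4.9 kcal/mol or under has its saddle points at a median of 50%, the other half at 52%: in this class the bonds have come less far at the saddle points of the more downhill steps; this step is of the less downhill half. Three classes, computed alike and ordered by their median reaction energies, each with that median and, behind it, the median of how far the bonds have come at its saddle points: a 1,5-electrocyclisation of a C-vinyl nitrile ylide, 73 steps: -42.9 kcal/mol, 25%; a Wolff rearrangement, 106 steps: -23.2 kcal/mol, 40%; this step's class, 125 steps: -4.9 kcal/mol, 51%. Eight of ten or more of the steps of this step's class keep within 2 points of its median; allow for as much on a next step of the class; less far the more downhill that next step is. With the geometries unchanged, a better level, ωB97M-V/def2-TZVP, gives this step a barrier of 34.8 kcal/mol and a reaction energy of +1.3 kcal/mol. At ωB97M-V/def2-TZVP the median reaction energy for this step's class would be about 0 kcal/mol in place of -4.9 kcal/mol. At ωB97M-V/def2-TZVP the median reaction energy for the 1,5-electrocyclisation of a C-vinyl nitrile ylide would be about -51 kcal/mol in place of -42.9 kcal/mol. At ωB97M-V/def2-TZVP the median reaction energy for the Wolff rearrangement would be about -33 kcal/mol in place of -23.2 kcal/mol.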